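`COC/[C:8](=[CH:6]/[CH:7]=[CH2:5])[CH:4]=[CH2:9]>>COC[C:8]1=[CH:4][CH2:9][CH2:5][CH:7]=[CH:6]1`

`N#Cc1cccc(/[C:8](=[CH:6]/[CH:7]=[CH2:5])[CH:4]=[CH2:9])c1>>N#Cc1cccc([C:8]2=[CH:4][CH2:9][CH2:5][CH:7]=[CH:6]2)c1`

Taken from left to right as drawn, the one reaction is a 6 pi electrocyclic ring closure and so is the other.

The one change between the two structures is the group on C8: the methoxymethyl member carries a methoxymethyl group there, the 3-cyanophenyl member a 3-cyanophenyl group. On the left-hand side of each reaction stands an open-chain triene with three carbon-carbon double bonds, branched at C8. On the right-hand side stands a cyclohexadiene, a six-membered ring made up of C8, C4, C9, C5, C7 and C6. The right-hand side has one bond that the left-hand side lacks: C5-C9, a new bond between the two end carbons of the triene. C5-C7 drops to a single bond. C6-C8 drops to a single bond. C4-C9 drops to a single bond. C7-C6 rises to a double bond. C8-C4 rises to a double bond. C8 is thus one of the atoms whose bonds change, and the group stands directly on it on each side, with C4 between C8 and C9. In the methoxymethyl group a methylene carbon is bonded to C8, with the oxygen next along. In the 3-cyanophenyl group a carbon of the benzene ring is bonded to C8, and the cyano group stands meta to that carbon.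

Both reaction energies are defined alike: the difference between the reactant and the product, each at its lowest located minimum, with the left-hand side subtracted; which member has the lower, that is the more negative, reaction energy is said only for differences above 1.0 kcal/mol; neither the kind of energy nor the level changes: each number is an electronic reaction energy at B3LYP-D3(BJ)/def2-SVP; the four numbers rest on the structures optimised in the gas phase.

In the gas phase the reaction energy of the methoxymethyl member is -17.6 kcal/mol and that of the 3-cyanophenyl member -18.8 kcal/mol: a difference of 1.2 kcal/mol, and the 3-cyanophenyl member lies lower.

The methoxymethyl member's reaction energy in a conductor-like polarizable continuum model of toluene amounts to -17.3 kcal/mol, the 3-cyanophenyl member's to -18.5 kcal/mol: a difference of 1.2 kcal/mol, and the 3-cyanophenyl member lies lower.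

On paper, the 3-cyanophenyl member's reaction forwards and the methoxymethyl member's backwards add up to an exchange, whose energy is the 3-cyanophenyl member's reaction energy less the methoxymethyl member's.

The step from the gas phase to the conductor-like model of toluene changes the reaction energy of the methoxymethyl member by +0.3 kcal/mol and that of the 3-cyanophenyl member by +0.3 kcal/mol: the difference stays at -1.2 kcal/mol, the same to the tenth.

The count for this class covers 108 pairs built from 88 reactions: 0.1 kcal/mol is the median size of a difference's change, 0.2 kcal/mol that of a reaction energy's shift; in eight pairs out of ten the change is 0.3 kcal/mol or less; ranking is possible in the gas phase for 81 pairs: in the conductor-like model of toluene the ranking comes out the same in 77, opposite in none, too close to call in 4; this pair was itself counted.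

Looking ahead to the next pair of this class, take the difference as it stands in the gas phase and use that value in the conductor-like model of toluene: eight pairs out of ten stay within 0.3 kcal/mol; the ranking is kept in 77 of 81 ranked pairs; one reaction energy alone shifts by 0.2 kcal/mol in the median, at least double the 0.1 kcal/mol of a difference; whether the continuum model is right in itself, these counts do not say.

The rule holds exactly here: the difference is the same to the tenth at both settings; and the 3-cyanophenyl member keeps the lower reaction energy from the gas phase to the conductor-like model of toluene.

How often such an estimate holds was counted on some computed cases of the class; for further cases it may hold less often.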